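Question: how high is the barrier of the step below at each of several levels of theory, and how far does each barrier lie from the one at the level that supplied the structures?

`CC(=O)/[CH:7]=[N+:6](/C)[O-:4].CC(C)[C:1]#[CH:5]>>CC(=O)[C@@H:7]1[N:6](C)[O:4][CH:5]=[C:1]1C(C)C`

In the left-hand molecule an acetyl group sits on C7, which also carries one hydrogen and is double-bonded to N6. N6 bears a methyl group and O4, with a formal positive charge on N6 and a formal negative charge on O4. In the other molecule the triple bond C1-C5 stands at the end of the chain: C5 carries a hydrogen and C1 carries an isopropyl group. C7 joins C1 and O4 joins C5, so two bonds form and a ring of five atoms closes in the product. C7-N6 drops to a single bond, and C1-C5 drops to a double bond. As drawn, from left to right, this step is a 1,3-dipolar cycloaddition of a nitrone to an alkyne.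

The saddle point and the minima on both sides were optimised at B3LYP-D3(BJ)/def2-SVP in gas phase, and every other level is a single point on those structures. At the saddle point the reacting atoms form a ring of five atoms, and the non-reacting carbonyl group on C7 is s-trans. What barrier does each level give? What reaction energy does each level give?

Unless the sentence names something else, read every energy as electronic energy at B3LYP-D3(BJ)/def2-SVP in the gas phase and every barrier as measured from the separated molecules. The calculation starts from a barrier of 8.0 kcal/mol at B3LYP-D3(BJ)/def2-SVP in the gas phase, in electronic energy, above the separated molecules. The first single point brings a barrier of 9.3 kcal/mol at M06-2X/6-31G(d)//B3LYP-D3(BJ)/def2-SVP in the gas phase, in electronic energy, above the separated molecules. The second brings a barrier of 13.8 kcal/mol at M06-2X/def2-TZVP//B3LYP-D3(BJ)/def2-SVP in the gas phase, in electronic energy, above the separated molecules. The third brings a barrier of 12.3 kcal/mol at ωB97M-V/def2-TZVP//B3LYP-D3(BJ)/def2-SVP in the gas phase, in electronic energy, above the separated molecules.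

Now the product side. The geometry's own level gives a reaction energy of -47.3 kcal/mol at B3LYP-D3(BJ)/def2-SVP in the gas phase, in electronic energy, between the separate, relaxed molecules of the two sides. The first single point brings a reaction energy of -53.9 kcal/mol at M06-2X/6-31G(d)//B3LYP-D3(BJ)/def2-SVP in the gas phase, in electronic energy, between the separate, relaxed molecules of the two sides. The second brings a reaction energy of -46.5 kcal/mol at M06-2X/def2-TZVP//B3LYP-D3(BJ)/def2-SVP in the gas phase, in electronic energy, between the separate, relaxed molecules of the two sides. The third brings a reaction energy of -49.2 kcal/mol at ωB97M-V/def2-TZVP//B3LYP-D3(BJ)/def2-SVP in the gas phase, in electronic energy, between the separate, relaxed molecules of the two sides.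

What remains is the distance of each barrier from the one at the geometry's own level. For the first single point, from B3LYP-D3(BJ)/def2-SVP to M06-2X/6-31G(d)//B3LYP-D3(BJ)/def2-SVP the barrier, counted from the separated molecules, rises by 1.3 kcal/mol; both barriers are in electronic energy in the gas phase. For the second, from B3LYP-D3(BJ)/def2-SVP to M06-2X/def2-TZVP//B3LYP-D3(BJ)/def2-SVP the barrier, counted from the separated molecules, rises by 5.8 kcal/mol; both barriers are in electronic energy in the gas phase. For the third, from B3LYP-D3(BJ)/def2-SVP to ωB97M-V/def2-TZVP//B3LYP-D3(BJ)/def2-SVP the barrier, counted from the separated molecules, rises by 4.3 kcal/mol; both barriers are in electronic energy in the gas phase.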